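A: Start with `[H]/[C-:7]=C(\C)[N+:4]([C:6](=C)C)=[CH2:2]`. N4 carries the formal positive charge and three carbon groups: the methylene C2 by a double bond, the isopropenyl carbon C6, and the vinyl carbon that bears a methyl group and is doubly bonded to C7. C7 holds the formal negative charge and one hydrogen.

B: So C7 and C6 are both one atom away from the same stretch: C7 is joined to the methyl-bearing carbon, that carbon to N4, and N4 to C6. What is on C6 itself?

A: A methyl group and a terminal methylene, besides N4. In the product `C=[C:6](C)/[CH:7]=C(/C)[N:4]=[CH2:2]` the isopropenyl group has moved. C6-C7 forms and C6-N4 breaks, in the same step. N4 keeps its drawn double bond to C2 and is neutral, and C7 is neutral too, now an ordinary alkene carbon between C6 and the methyl-bearing carbon.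

B: A shift of a carbon group from the charged nitrogen to the charged carbon, then, with both formal charges gone. The whole change is `[H]/[C-:7]=C(\C)[N+:4]([C:6](=C)C)=[CH2:2]>>C=[C:6](C)/[CH:7]=C(/C)[N:4]=[CH2:2]`. Where do the geometries come from?

A: The saddle point and the minima on both sides of it were optimised at B3LYP-D3(BJ)/def2-SVP. Every other level is a single point on those geometries.

B: Then the open questions are these. How high is the barrier at the level of the geometries? What does each of the other levels give for it? And which way, and by how much, does each one shift it?

A: The convention comes before any energy: barriers are counted from the minimum at the reactant end of the path; unless something else is named they are given in electronic energy, in the gas phase, at B3LYP-D3(BJ)/def2-SVP. For the migration of C6 the optimisation level yields a barrier of 11.1 kcal/mol in electronic energy above the minimum at the reactant end of the path at B3LYP-D3(BJ)/def2-SVP in the gas phase.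

B: Take the same name without the dispersion term next.

A: There the result is a barrier of 10.6 kcal/mol in electronic energy above the minimum at the reactant end of the path at B3LYP/def2-SVP//B3LYP-D3(BJ)/def2-SVP in the gas phase.

B: And the two levels with the other basis set?

A: One of them has a barrier of 12.3 kcal/mol in electronic energy above the minimum at the reactant end of the path at M06-2X/def2-TZVP//B3LYP-D3(BJ)/def2-SVP in the gas phase. The remaining one comes out with a barrier of 12.6 kcal/mol in electronic energy above the minimum at the reactant end of the path at ωB97M-V/def2-TZVP//B3LYP-D3(BJ)/def2-SVP in the gas phase.

B: What about the energy between the two minima?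

A: For the geometry's own level the calculation finds a reaction energy of -70.1 kcal/mol in electronic energy between the minima at the two ends of the path at B3LYP-D3(BJ)/def2-SVP in the gas phase. Next stands a reaction energy of -70.7 kcal/mol in electronic energy between the minima at the two ends of the path at B3LYP/def2-SVP//B3LYP-D3(BJ)/def2-SVP in the gas phase. Then comes a reaction energy of -70.1 kcal/mol in electronic energy between the minima at the two ends of the path at M06-2X/def2-TZVP//B3LYP-D3(BJ)/def2-SVP in the gas phase, and then a reaction energy of -69.9 kcal/mol in electronic energy between the minima at the two ends of the path at ωB97M-V/def2-TZVP//B3LYP-D3(BJ)/def2-SVP in the gas phase.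

B: Now the shifts of the barrier, in the same order of levels.

A: In electronic energy in the gas phase, the change from B3LYP-D3(BJ)/def2-SVP to B3LYP/def2-SVP//B3LYP-D3(BJ)/def2-SVP moves the barrier, counted from the minimum at the reactant end of the path, by 0.5 kcal/mol, which counts as about the same.

B: Then the next level.

A: In electronic energy in the gas phase, the change from B3LYP-D3(BJ)/def2-SVP to M06-2X/def2-TZVP//B3LYP-D3(BJ)/def2-SVP raises the barrier, counted from the minimum at the reactant end of the path, by 1.2 kcal/mol.

B: And the remaining one?

A: In electronic energy in the gas phase, the change from B3LYP-D3(BJ)/def2-SVP to ωB97M-V/def2-TZVP//B3LYP-D3(BJ)/def2-SVP raises the barrier, counted from the minimum at the reactant end of the path, by 1.5 kcal/mol.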